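Which bonds have to be made, and which are lost, across `FC(F)[C:3]#[N+:8][S-:7].CC/[CH:1]=[CH:2]/C=O>>CC[C@H:1]1[C:3](C(F)F)=[N:8][S:7][C@@H:2]1C=O`?

As drawn, from left to right, this step is a 1,3-dipolar cycloaddition of a nitrile sulfide to an alkene.

C3-C1 and S7-C2 are the new bonds. C1-C2, the double bond of the alkene, drops to a single bond. C3-N8 is drawn triple on the left and double on the right. No pair of atoms bonded on the left comes apart on the right.

What is the first molecule on the left? `FC(F)[C:3]#[N+:8][S-:7]` is the nitrile sulfide, a chain of C3, N8 and S7. N8 bears a formal positive charge and S7 a formal negative charge. A difluoromethyl group stands on C3.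

What is its partner? `CC/[CH:1]=[CH:2]/C=O` is an alkene that carries an aldehyde group. C1 bears an ethyl group and one hydrogen, C2 the aldehyde group and one hydrogen, and the two groups are drawn trans across the double bond.

What stands on the right? `CC[C@H:1]1[C:3](C(F)F)=[N:8][S:7][C@@H:2]1C=O` is one molecule with a five-membered ring and no formal charges. The ring runs from C1 through C3, N8, S7 and C2 back to C1. C1 and C2 are stereocentres, each drawn with a defined configuration.

By reaction energy is meant the difference between the separate, relaxed molecules of the two sides; electronic energies in the gas phase are used throughout; both levels are run on one set of geometries, from B3LYP-D3(BJ)/def2-SVP. This step's reaction energy is -51.5 kcal/mol at M06-2X/def2-TZVP and -57.2 kcal/mol at ωB97M-V/def2-TZVP; the shift is -5.7 kcal/mol. Among the 792 steps counted for this class, the median shift is -6.0 kcal/mol and eight of ten fall between -6.6 kcal/mol and -5.3 kcal/mol; this step is among those counted and lies inside that span. For a further step of this class, take 6.0 kcal/mol off the value at M06-2X/def2-TZVP, and the result estimates that step's reaction energy at ωB97M-V/def2-TZVP, give or take 0.7 kcal/mol (how far that span reaches from its median); what the margin covers is the shift's spread among the counted steps, not the error of either level. For this step the rule yields -51.5 kcal/mol less 6.0 kcal/mol, that is -57.5 kcal/mol; the value computed at ωB97M-V/def2-TZVP is -57.2 kcal/mol; the difference, 0.3 kcal/mol, is inside the margin.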